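`[H]/N=[CH:9]/[O:2]C.C=[C:5]=[O:13]>>[H]/N=[CH:9]/[O:13][C:5](=C)[O:2]C` is the first reaction, `C[C:14](CO[CH:12]=O)=[O:11].[NH3:8]>>C[CH:14](CO[C:12](=O)[NH2:8])[OH:11]` the second.

How far apart do the barriers of methyl formimidate with ketene and of acetonyl formate with ammonia lie at the two ends of the series, in electronic energy and in free energy?

I start with the first reaction. The left side is methyl formimidate and ketene. I read the imidate outward from C9. C9 carries a hydrogen and a double bond to a nitrogen, and that nitrogen bears a hydrogen of its own. C9 also carries O2, and O2 carries a methyl group. That is the whole molecule. Ketene is a short chain: a methylene carbon, then C5, then O13, with double bonds all along. C5 stands in the middle of the chain and bears no hydrogen.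

Now the right side. The imine part is still there: the nitrogen with its hydrogen, and C9 with its hydrogen. O2 has left C9. It now stands on C5, and its methyl group has stayed with it. O13 bridges C9 and C5. I write the changes down. C5-O2 forms. C9-O13 forms. C9-O2 breaks. C5-O13 drops to a single bond. That makes two bonds formed and one broken. At the transition state the reacting atoms form a ring of four atoms: C9, O2, C5 and O13. The methylene end of ketene keeps its double bond to C5. What is new at the end is C5 with two oxygens on it and that double bond still in place. C9 starts with an oxygen and ends with an oxygen, but it has traded O2 for O13. I am done with this drawing.

I turn to the second reaction. The left side is acetonyl formate and ammonia. Acetonyl formate bears two carbonyl groups, and I keep them apart. C14 is the ketone carbon. O11 is double-bonded to it, a methyl group stands on one side and a methylene group on the other. From that methylene group the chain runs through the ester oxygen to C12. C12 is the formate carbon. It bears a double-bonded oxygen, the ester oxygen and the hydrogen H12. Ammonia is N8 with its hydrogens, and H8 is the one that moves.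

On the right side C14 bears the former H12 and also O11, and O11 bears the former H8. The ketone has become a secondary alcohol. C12 has given up H12 and bears N8, which keeps two hydrogens. The formate has become a carbamate, and the product is hydroxypropyl carbamate. The chain between C14 and C12 is untouched. Again I write the changes down. C14-H12 forms. C12-N8 forms. O11-H8 forms. C12-H12 breaks. N8-H8 breaks. C14-O11 drops to a single bond. That makes three bonds formed and two broken. H12 goes from C12 to C14, and H8 goes from N8 to O11. At the transition state the reacting atoms form a ring of six atoms: C14, H12, C12, N8, H8 and O11.

Now I lay the two drawings next to each other. In each reaction a carbon-oxygen double bond ends as a single bond. Neither drawing carries a formal charge, and no drawn molecule contains a ring. The ring of reacting atoms has four members in the first reaction and six in the second. The first reaction shifts a methoxy group from one carbon to another. The second reaction moves two hydrogens and brings an amino group onto the formate carbon.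

Reading the two lists of bonds again, I note that one or more of the bonds that form or break in the second reaction end at a hydrogen atom, in the first reaction none does; both start from two molecules and end as one; the two are paired because their electronic barriers lie within 5.0 kcal/mol, their heavy atoms within three, they share no molecule and are not of one class.

All barriers here stand at ωB97M-V/def2-TZVP on geometries from B3LYP-D3(BJ)/def2-SVP in the gas phase; each barrier is counted from the separated molecules.

Temperature 298.15 K; zero-point and thermal terms from a frequency calculation at B3LYP-D3(BJ)/def2-SVP.

The barrier of the first reaction, kind by kind, in kcal/mol: 48.4 (electronic energy), 49.7 (with zero-point energy), 48.8 (enthalpy), 60.1 (free energy, harmonic, 1 atm), 59.1 (free energy, low modes after Grimme, 1 M).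

The barrier of the second reaction, kind by kind, in kcal/mol: 48.5 (electronic energy), 48.8 (with zero-point energy), 46.6 (enthalpy), 60.3 (free energy, harmonic, 1 atm), 58.1 (free energy, low modes after Grimme, 1 M).

At 298.15 K a move of the standard state from 1 atm to 1 M takes 1.9 kcal/mol (RT ln 24.46) off both free-energy barriers: two molecules become one saddle point in each reaction.

What is left of the last step once the standard state is set aside, +0.9 in the first reaction and -0.3 kcal/mol in the second, is the low modes' treatment after Grimme.

The two barriers lie within 1.0 kcal/mol of each other at both ends of the series, in electronic energy and in free energy (low modes after Grimme, 1 M).

Zero-point energy gives +1.0, the step to enthalpy +1.3, the step to free energy -2.4 and the last step +1.2 kcal/mol to the first reaction's barrier less the second's: in sum +1.1 kcal/mol, from -0.1 kcal/mol in electronic energy to +1.0 kcal/mol in free energy (low modes after Grimme, 1 M); a plus raises the first reaction's barrier against the second's.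

No other step moves the gap as far as the step to free energy does; among pairs of this kind (a hydrogen at the changing bonds in one reaction alone; both from two molecules to one) chosen as this one is, computed alike, in which one step leads at all, it is that step in 42 of every 100; the parts of the step to free energy and of the step to enthalpy have opposite signs.

Going from enthalpy to free energy (harmonic, 1 atm) moves the second reaction's barrier by +13.7 and the first reaction's by +11.3 kcal/mol: the second reaction's step is the higher by 2.4 kcal/mol.

Of the first reaction's step of +11.3 kcal/mol from enthalpy to free energy (harmonic, 1 atm), translation gives +10.6, rotation +4.5, the vibrations -3.8 kcal/mol.

Of the second reaction's step of +13.7 kcal/mol from enthalpy to free energy (harmonic, 1 atm), translation gives +10.1, rotation +3.2, the vibrations +0.4 kcal/mol.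

The gap between the two steps comes from the vibrations, 4.2 kcal/mol; 1.8 kcal/mol of it is taken back by the motion of whole molecules (translation and rotation); in 17 of 100 pairs of this kind in which this step leads the larger of the two differences comes from the vibrations.

The zero-point step is the lower where a hydrogen is among the atoms whose bonds form or break, as in 67 of 100 pairs of this kind; here every pair of the kind is counted, whichever step leads, and only the two zero-point steps are compared.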